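Let us put what we have on the board. Here is the chloro reaction, `Cl[C:3]1=[CH:7]C[CH:5]=[CH:6]1.c1coc(C[CH:9]=[O:8])n1>>Cl[C:3]1=[CH:6][C@H:5]2C[C@@H:7]1[C@H:9](Cc1ncco1)[O:8]2`. The methyl member swaps only the group on C3, which gives the ring `C[C:3]1=[CH:7]C[CH:5]=[CH:6]1`, and the aldehyde `c1coc(C[CH:9]=[O:8])n1` stays the same in both. We walk round the ring from C3. C3 carries the group and is double-bonded to C7, C7 goes through the ring methylene to C5, C5 is double-bonded to C6, and C6 closes back onto C3. On the aldehyde, C9 carries the oxygen O8. Two bonds form, C7-C9 and C5-O8. C9-O8 drops to a single bond, C7-C3 and C6-C5 drop to single bonds, and C3-C6 rises to a double bond. The new ring runs through C7, C3, C6, C5, O8 and C9. So the group we change sits on an atom that takes on no new partner, right next to C7, which does.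

What did a forecaster make of these structures alone? The forecaster reasoned that the diene would give electron density to the aldehyde, with C7 attacking the carbonyl carbon C9. It reasoned that a methyl group on C3 would push density into the diene and toward C7. The chloro group was thought to pull density out of the diene, and its lone pairs should give some back. The forecaster expected the methyl member to have the lower barrier, and it also guessed a size for the gap.

Unless something else is named, an energy here is an electronic energy at ωB97M-V/def2-TZVP on geometries from B3LYP-D3(BJ)/def2-SVP in the gas phase and a barrier is counted from the separated molecules. Each member's transition state is the exo one; the endo paths are not compared here. The blind forecast that the methyl member would have the lower barrier does not hold: the barrier in electronic energy above the separated molecules at ωB97M-V/def2-TZVP//B3LYP-D3(BJ)/def2-SVP in the gas phase for the chloro member, 17.7 kcal/mol, is lower than that for the methyl member, 19.4 kcal/mol. As for the size of the gap, the blind forecast of 2.0 kcal/mol for the gap by which the methyl member would lie below the other, both barriers taken in electronic energy above the separated molecules at ωB97M-V/def2-TZVP//B3LYP-D3(BJ)/def2-SVP in the gas phase, came out 3.7 kcal/mol too large. Set side by side, the barrier in electronic energy above the separated molecules at ωB97M-V/def2-TZVP//B3LYP-D3(BJ)/def2-SVP in the gas phase of the chloro member lies 1.7 kcal/mol below that of the methyl member.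

Now we look at each member's transition state. The changed group stands next to C7. The bond to ask about is C7-C9, and then C5-O8, at the other end of the diene. By bond order is meant the Wiberg bond order in the IAO basis, by charge the IAO charge, at B3LYP-D3(BJ)/def2-SVP. We take the two bonds member by member: C7-C9 is further along than C5-O8 at the transition state of the chloro member, and at the transition state of the methyl member, C5-O8 is less advanced than C7-C9. The transition state is central in both members. Now we hold the two members against each other at the bonds and atoms that react: the two members are about the same in the share of its change in bond order that C7-C9 has made, the share of its change in bond order that C5-O8 has made, the charge on C7, the charge on C5, the charge on C9 and the charge on O8, all at the transition state. At the end of the step, with the new ring closed, the reaction energy in electronic energy between the separate, relaxed molecules of the two sides at ωB97M-V/def2-TZVP//B3LYP-D3(BJ)/def2-SVP in the gas phase for the methyl member, -15.3 kcal/mol, and that for the chloro member, -14.4 kcal/mol, are about the same. One more look at the two barriers: the barrier in electronic energy above the separated molecules at B3LYP-D3(BJ)/def2-SVP in the gas phase for the chloro member, 13.3 kcal/mol, is lower than that for the methyl member, 14.8 kcal/mol.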